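Which ring of atoms carries the bond changes in `[CH2:6]=[S+:4][O-:8].COC(=O)[CH:3]=[CH2:2]>>COC(=O)[C@H:3]1[O:8][S:4][CH2:6][CH2:2]1`, and what is the barrier of this step? The step drawn here, read from left to right, is a 1,3-dipolar cycloaddition of a sulfine (a thiocarbonyl oxide) to an alkene. The ring of atoms in which the bonds change has five members at the saddle point: C6, S4, O8, C3 and C2. The sulfine has a methylene carbon, C6, double-bonded to the positively charged sulfur S4, which carries the negatively charged oxygen O8. The alkene has a methylene end, C2, double-bonded to C3, and C3 bears a methoxycarbonyl group and one hydrogen. Two bonds form: C6-C2 and O8-C3. C2-C3 drops to a single bond, and so does C6-S4. The transition state is endo, with the ester carbonyl group s-cis to the C2-C3 double bond. The product is a saturated, uncharged ring, and C3 is now a stereocentre bearing O8, the methoxycarbonyl group and one hydrogen. In this class two molecules meet at the saddle point; level, geometries and harmonic frequencies: B3LYP-D3(BJ)/def2-SVP, gas phase; both barriers count from the separated molecules. At absolute zero the vibrations still hold energy, the zero-point energy; its change up to the saddle point corrects the electronic barrier. This step's barrier goes from 3.7 kcal/mol in electronic energy to 5.5 kcal/mol with zero-point energy: by +1.8 kcal/mol. Counted over 491 of the class's steps, the correction has a median of +1.5 kcal/mol; the middle four fifths reach from +1.3 kcal/mol to +1.8 kcal/mol; the step told here lies at the upper end of that range. The rule to carry over: electronic barrier plus 1.5 kcal/mol gives the barrier with zero-point energy, within 0.3 kcal/mol for at least four in five counted steps. Applied here the rule yields 5.2 kcal/mol, the calculation 5.5 kcal/mol; that leaves 0.3 kcal/mol, which is inside the margin. The def2-SVP basis is too small for the bonds of oxidised sulfur. With the geometries unchanged, a better level, ωB97M-V/def2-TZVP, gives this step an electronic barrier of 15.2 kcal/mol.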